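Read the drawing with me: `C[CH:8]=[N+:5]=[N-:2].C[C:1](C1CC1)=[S:7]>>C[C@H:8]1[N:5]=[N:2][C@@:1](C)(C2CC2)[S:7]1`. On the left, which groups sit at the reacting atoms? C8 of the diazo compound carries a methyl group and one hydrogen, and C1 of the other reactant carries a methyl group and a cyclopropyl group. As drawn, from left to right, this step is a 1,3-dipolar cycloaddition of a diazo compound to a thiocarbonyl group.

What are the two molecules? In the diazo compound, the atoms C8, N5 and N2 form a chain, with a formal positive charge on N5 and a formal negative charge on N2. In the thiocarbonyl compound, C1 is double-bonded to the sulfur atom S7. On the right you find one molecule, a ring of five atoms that holds one sulfur, two nitrogens and two carbons, and it carries no formal charge. Which bonds are new? You draw two: C8-S7 forms at one end of the chain, and N2-C1 forms at the other. And what is gone? The double bond S7-C1 drops to a single bond, and C8-N5 drops to a single bond as well. What becomes of C8 and C1? Each now bears four different groups, and the product is drawn with a defined configuration at both.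

Everything here is at B3LYP-D3(BJ)/def2-SVP in the gas phase, the geometries and harmonic frequencies too; both reaction energies are taken between the separate, relaxed molecules of the two sides, the reactant side's energy being taken off the product side's; throughout this class two molecules become one. This step's reaction energy: -29.5 kcal/mol in electronic energy, -25.5 kcal/mol with zero-point energy; the correction is +4.0 kcal/mol. Every vibration keeps some energy even at absolute zero, its zero-point energy; two molecules end as one, so free motion has turned into further vibrations, and the product side holds more zero-point energy. For the 22,029 computed steps of whatever class in which two molecules become one, the largest with 28 non-hydrogen atoms, +4.5 kcal/mol is the median correction, and from +3.4 kcal/mol to +5.6 kcal/mol lie four in five; for a similar step of a class not counted here: add 4.5 kcal/mol to its electronic reaction energy; margin 1.1 kcal/mol. That margin comes from the classes counted, most of them cycloadditions, and holds less often outside them. In this class by itself 71 steps are counted: a median correction of +4.0 kcal/mol, with four in five from +3.4 kcal/mol to +4.7 kcal/mol; this step's own correction lies inside that range. The reaction energy with zero-point energy of a further step of this class is estimated by its electronic reaction energy plus 4.0 kcal/mol, the margin being 0.7 kcal/mol, that range's farthest reach from its median; a margin here is on the correction alone, not on the reaction energy's own accuracy. On this step, by the count of molecules alone, -29.5 kcal/mol plus 4.5 kcal/mol gives -25.0 kcal/mol, 0.5 kcal/mol from the computed -25.5 kcal/mol: inside the count's margin of 1.1 kcal/mol. The class's rule on this step: -29.5 kcal/mol plus 4.0 kcal/mol gives -25.5 kcal/mol, which is the computed value to the tenth; here the class's rule comes nearer.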